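Let us start with the groups around the reacting atoms in `C[N-:8][N+:9]#[C:3]C(F)(F)F.Brc1ccc(C[C:1]#[CH:7])cc1>>C[n:8]1[n:9][c:3](C(F)(F)F)[c:1](Cc2ccc(Br)cc2)[cH:7]1`. The trifluoromethyl group sits on C3, and C3 is triply bonded to N9. N9 is joined to N8, which carries a methyl group and the formal negative charge. In the other molecule, C1 carries the methylene that leads to the bromophenyl ring, and C7, at the far end of the triple bond, carries a hydrogen. Two bonds form here: C3-C1 forms, N8-C7 forms, and a ring closes.

As drawn, from left to right, this step is a 1,3-dipolar cycloaddition of a nitrile imine to an alkyne.

What should we make of this from the structures alone? The forecaster reasoned that nitrile imines were quite reactive dipoles. The forecaster expected this orientation to carry a slightly higher barrier than the alternative, since the carbons bearing the two groups would become neighbours. The forecaster reasoned that the trifluoromethyl group would lower the empty orbital of the dipole and help C3 engage the alkyne. The forecaster assumed that the bromophenyl ring would matter little behind its methylene. The forecaster reasoned that a triple bond and a high-energy dipole would give way to a stable ring with two new sigma bonds, and it expected a strongly downhill step.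

Now we need a convention: energies are given in electronic energy at ωB97M-V/def2-TZVP//B3LYP-D3(BJ)/def2-SVP in the gas phase, unless something else is named, and a barrier is counted from the separated molecules. The calculation gives us a barrier of 6.6 kcal/mol in electronic energy above the separated molecules at ωB97M-V/def2-TZVP//B3LYP-D3(BJ)/def2-SVP in the gas phase. On the height of this saddle point, the blind forecast of 13.0 kcal/mol for the barrier in electronic energy above the separated molecules at ωB97M-V/def2-TZVP//B3LYP-D3(BJ)/def2-SVP in the gas phase came out 6.4 kcal/mol too high.

Let us walk through the kinds of energy. With zero-point energy we have a barrier of 7.3 kcal/mol in electronic energy with zero-point energy above the separated molecules at ωB97M-V/def2-TZVP//B3LYP-D3(BJ)/def2-SVP in the gas phase. Enthalpy comes next, at a barrier of 6.9 kcal/mol in enthalpy above the separated molecules at ωB97M-V/def2-TZVP//B3LYP-D3(BJ)/def2-SVP in the gas phase. The harmonic free energy stands at a barrier of 23.2 kcal/mol in free energy (harmonic, 1 atm) above the separated molecules at ωB97M-V/def2-TZVP//B3LYP-D3(BJ)/def2-SVP in the gas phase. The low-mode treatment gives a barrier of 22.9 kcal/mol in free energy (low modes after Grimme, 1 atm) above the separated molecules at ωB97M-V/def2-TZVP//B3LYP-D3(BJ)/def2-SVP in the gas phase.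

The standard state of a free energy tells us the pressure or concentration at which every species is reckoned, and for dissolved molecules the reference is a molar concentration in place of a gas pressure. Carried over to that reference, the harmonic treatment gives a barrier of 21.3 kcal/mol in free energy (harmonic, 1 M) above the separated molecules at ωB97M-V/def2-TZVP//B3LYP-D3(BJ)/def2-SVP in the gas phase. The low-mode treatment then has a barrier of 21.0 kcal/mol in free energy (low modes after Grimme, 1 M) above the separated molecules at ωB97M-V/def2-TZVP//B3LYP-D3(BJ)/def2-SVP in the gas phase.

Where do we start the count? The two partners can form a complex at the reactant end of the path, and that minimum is a starting point of its own. From that complex we find a barrier of 14.0 kcal/mol in electronic energy above the complex of the two partners at ωB97M-V/def2-TZVP//B3LYP-D3(BJ)/def2-SVP in the gas phase. The same starting point offers a barrier of 16.4 kcal/mol in free energy (harmonic, 1 M) above the complex of the two partners at ωB97M-V/def2-TZVP//B3LYP-D3(BJ)/def2-SVP in the gas phase. We can also set the two zeros side by side directly. Counted from the complex of the two partners the barrier in electronic energy at B3LYP-D3(BJ)/def2-SVP in the gas phase is 10.1 kcal/mol higher than counted from the separated molecules. The depth of the complex is no sharp number here: in a double-zeta basis close partners borrow each other's basis functions, and that lowers both the complex and the transition state by a few kcal/mol against the separated molecules.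

Now to where the step leads. The step has a reaction energy of -118.2 kcal/mol in electronic energy between the separate, relaxed molecules of the two sides at ωB97M-V/def2-TZVP//B3LYP-D3(BJ)/def2-SVP in the gas phase. The blind forecast of -76.0 kcal/mol for the reaction energy in electronic energy between the separate, relaxed molecules of the two sides at ωB97M-V/def2-TZVP//B3LYP-D3(BJ)/def2-SVP in the gas phase came out 42.2 kcal/mol too high. The path has a reaction energy of -111.1 kcal/mol in electronic energy between the minima at the two ends of the path at ωB97M-V/def2-TZVP//B3LYP-D3(BJ)/def2-SVP in the gas phase. It also has a reaction energy of -107.9 kcal/mol in electronic energy between the minima at the two ends of the path at B3LYP-D3(BJ)/def2-SVP in the gas phase.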